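`C[C:6]1=[C:2](C2CCC2)[CH2:9][O:1][S@:7](=O)[CH2:8]1>>C[C:6]([C:2](C1CCC1)=[CH2:9])=[CH2:8].O=[S:7]=[O:1]`

`COC(=O)[C:2]1=[C:6](C)[CH2:8][S@@:7](=O)[O:1][CH2:9]1>>COC(=O)[C:2]([C:6](C)=[CH2:8])=[CH2:9].O=[S:7]=[O:1]`

The pair shown is made of two reactions of a single class: each time, from left to right as drawn, a retro-hetero-Diels-Alder loss of sulfur dioxide from a sultine to a diene.

One change separates the two structures: the group on C2 is a cyclobutyl ring in the cyclobutyl member and a methoxycarbonyl group, attached through its carbonyl carbon, in the methoxycarbonyl member. The labels mean the same atoms in both, so one account covers the two reactions.

Left-hand side: one molecule, a six-membered ring running C6, C2, C9, O1, S7, C8 and back to C6, with a double bond between C6 and C2. Right-hand side: two molecules, an open-chain diene and sulfur dioxide, which carries S7 and O1.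

Two ring bonds are gone: C8-S7 breaks and C9-O1 breaks. No pair of atoms becomes newly bonded; the rest of the change is in bond order between atoms already joined. C8-C6 rises to a double bond. C2-C9 rises to a double bond. O1-S7 rises to a double bond. C6-C2 drops to a single bond.

The changed group sits directly on C2, an atom whose bonds change, as C2 is one end of both C6-C2 and C2-C9. C2 is on neither broken bond, but it is next to C9, which loses O1. On the right-hand side the group is on C2 as an inner carbon of the diene, where C2-C9 meets C6-C2; the sulfur dioxide carries neither group.

Reactants and products keep their gas-phase structures, and the solvent model is applied to these in a single-point calculation; either member's reaction energy is a difference between the separate, relaxed molecules of the two sides: right-hand side less left-hand side; the reaction energies compared are electronic ones, from the single level B3LYP-D3(BJ)/def2-SVP; a difference of 1.0 kcal/mol or less is too close to call; above that, the lower reaction energy is the more negative or less positive one.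

The cyclobutyl member has a reaction energy of 15.3 kcal/mol in the gas phase, the methoxycarbonyl member one of 16.9 kcal/mol; the cyclobutyl member's reaction energy is the lower of the two, by 1.6 kcal/mol.

In a conductor-like polarizable continuum model of acetonitrile, 16.4 kcal/mol is computed as the reaction energy of the cyclobutyl member, 18.3 kcal/mol as that of the methoxycarbonyl member: the cyclobutyl member is lower in reaction energy by 1.9 kcal/mol.

Run the methoxycarbonyl member's reaction forwards and the cyclobutyl member's backwards, on paper: the energy of that exchange is the methoxycarbonyl member's reaction energy less the cyclobutyl member's.

The cyclobutyl member's reaction energy shifts by +1.1 kcal/mol between the gas phase and the conductor-like model of acetonitrile; the methoxycarbonyl member's shifts by +1.4 kcal/mol; the difference was +1.6 kcal/mol and becomes +1.9 kcal/mol: a change of 0.3 kcal/mol.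

For 306 counted pairs from 266 reactions of the class, a pair's difference changes by a median of 0.3 kcal/mol, against 0.6 kcal/mol for a reaction energy alone, both as sizes; in eight pairs out of ten the change is 0.7 kcal/mol or less; for the 159 pairs that can be ranked in the gas phase, the ranking in the conductor-like model of acetonitrile is the same in 140, reversed in none and too close to call in 19; this pair is one of the pairs counted for the class.

For one more pair from the class, carry the difference in the gas phase over unchanged; eight times out of ten the difference in the conductor-like model of acetonitrile lies within 0.7 kcal/mol of that; in 140 of the 159 ranked pairs the lower member stays the same; single reaction energies are shifted at least twice as much, 0.6 kcal/mol against 0.3 kcal/mol in the median; agreement between the two settings is counted; the accuracy of the continuum model is a separate matter.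

This pair's own difference changes by 0.3 kcal/mol between the two settings, within the rule's 0.7 kcal/mol; in the gas phase as in the conductor-like model of acetonitrile, the lower reaction energy belongs to the cyclobutyl member.

How often such an estimate holds was counted on some computed cases of the class; for further cases it may hold less often.

The def2-SVP basis is too small for the bonds of oxidised sulfur. On the same geometries the more reliable ωB97M-V/def2-TZVP gives gas-phase reaction energies of +8.6 kcal/mol for the cyclobutyl member and +9.9 kcal/mol for the methoxycarbonyl member.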